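All the forecaster could see was the structures, the bonds that change, the level, the medium and what was asked; it saw no number of the calculation. The step as drawn is `CC[C:1](/[CH:4]=[CH:7]/COC[CH:8]=[CH2:2])=[CH2:6]>>CC[C:1]1=[CH:4][C@@H:7]2COC[C@H:8]2[CH2:2][CH2:6]1`. As drawn, from left to right, this step is an intramolecular Diels-Alder reaction. On the left, C6 is a methylene end double-bonded to C1, C1 carries the ethyl group, and C4 is double-bonded to C7. From C7 a carbon-oxygen-carbon link runs to C8, and C8 is double-bonded to the methylene end C2. Two bonds form, C7-C8 and C6-C2. The product has a five-membered ring holding the oxygen, fused to a six-membered carbon ring. C4-C1 rises to a double bond, while C7-C4, C1-C6 and C8-C2 each drop to a single bond.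

The forecaster reasoned that neither partner had a polar group to help it along. It expected a neutral step with a barrier typical of unactivated partners. It thought the link would help by holding the two partners near each other. It also thought that folding the link would cost something, so the barrier should sit somewhat below that of two separate molecules. For the lengths, the forecaster expected C7-C8 to be the shorter bond at the saddle point, because the short link should already hold those carbons close. C6-C2 should be longer, because the forecaster pictured the two methylene ends as farther apart and freer. It expected both bonds to stay well beyond single-bond length. The forecaster concluded that the transition state should lie about midway along the path, leaning neither way.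

Now to the calculation. It locates a saddle point with a single imaginary frequency of 466i cm-1, and the path has a single stage. The ring fusion there is trans. For the energies, what follows is electronic energy at B3LYP-D3(BJ)/def2-SVP in the gas phase, with each barrier counted from the reactant at its lowest located minimum, wherever nothing else is named. Over the whole step the balance is a -34.3 kcal/mol reaction energy at B3LYP-D3(BJ)/def2-SVP in the gas phase, in electronic energy, between the reactant and the product, each at its lowest located minimum. The climb comes out as a barrier of 27.1 kcal/mol at ωB97M-V/def2-TZVP//B3LYP-D3(BJ)/def2-SVP in the gas phase, in electronic energy, above the reactant at its lowest located minimum. Beside it stands a barrier of 27.1 kcal/mol at M06-2X/def2-TZVP//B3LYP-D3(BJ)/def2-SVP in the gas phase, in electronic energy, above the reactant at its lowest located minimum. Next comes a barrier of 20.3 kcal/mol at PBE0-D3(BJ)/def2-SVP//B3LYP-D3(BJ)/def2-SVP in the gas phase, in electronic energy, above the reactant at its lowest located minimum. Last stands a barrier of 22.7 kcal/mol at B3LYP-D3(BJ)/def2-SVP in the gas phase, in electronic energy, above the reactant at its lowest located minimum. The blind forecast of 27.0 kcal/mol for the barrier in electronic energy above the reactant at its lowest located minimum at B3LYP-D3(BJ)/def2-SVP in the gas phase lies 4.3 kcal/mol over the calculated value.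

On to the geometry. The optimised saddle point shows C7-C8 at 2.18 Å at the transition state, and the forecast of 2.15 Å for C7-C8 is 0.03 Å shorter than the calculated value and counts as a hit. The other new bond appears as C6-C2 at 2.31 Å, and the forecast of 2.30 Å for C6-C2 is 0.01 Å shorter than the calculated value and counts as a hit. For scale, the path ends with C7-C8 at 1.53 Å at the product end of the path and C6-C2 at 1.54 Å.

How far have the bonds come? Here by bond order is meant the Wiberg bond order in the IAO basis, by charge the IAO charge. The bond order of C7-C8 at the transition state, 0.34, and that of C6-C2, 0.36, are about the same. Among the bonds being rewritten, the saddle point has C4-C1 with a bond order of 1.34 at the transition state and C7-C4 with a bond order of 1.49. The remaining two stand with C1-C6 with a bond order of 1.51 and C8-C2 with a bond order of 1.53. C6-C2 and C7-C8 are about equally far along at the transition state, with a synchronicity of 0.99 at the transition state. On average the two forming bonds stand at 35% of their change in bond order at the transition state. The blind forecast that the transition state would be central does not hold: this is an early transition state.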